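Bonds to account for in `N#C[C:11]1=[C:2](C#N)[C@:8]2(c3ccccc3)[CH:1]=[CH:5][C@H:7]1[CH2:6][CH2:9]2>>N#C[c:11]1[c:2](C#N)[c:8](-c2ccccc2)[cH:1][cH:5][cH:7]1.[CH2:6]=[CH2:9]`: C8-C9 and C7-C6 break, and no bond forms between atoms that were apart. As drawn, from left to right, this step is a retro-Diels-Alder loss of an alkene from a bicyclooctadiene to an arene. Left side, one molecule, `N#C[C:11]1=[C:2](C#N)[C@:8]2(c3ccccc3)[CH:1]=[CH:5][C@H:7]1[CH2:6][CH2:9]2`. Its bridgeheads are C8 and C7, joined by three bridges of two carbons each: C2 and C11, C1 and C5, C9 and C6. C2-C11 is drawn as a double bond, with a cyano group on each of its carbons. C1-C5 is the other drawn double bond, with one hydrogen on each carbon. C6-C9 is the saturated bridge, with a methylene at each end. C8 carries the phenyl group and C7 carries one hydrogen. Each of these two bridgeheads has four neighbours on the left and three on the right. Right side, two molecules. One is the arene `N#C[c:11]1[cH:7][cH:5][cH:1][c:8](-c2ccccc2)[c:2]1C#N`. Its benzene ring runs C11, C2, C8, C1, C5, C7 and back to C11, which takes in C2-C11 and C1-C5, drawn double on the left, and C8-C2, C8-C1, C11-C7 and C7-C5, drawn single on the left. The cyano groups stand on the neighbouring ring carbons C11 and C2, and the phenyl group stands on C8, next to C2. The other molecule is ethene, `[CH2:6]=[CH2:9]`, built from C6 and C9 with their hydrogens. C6-C9 rises to a double bond. By reaction energy is meant the difference between the separate, relaxed molecules of the two sides; electronic energies in the gas phase are used throughout; the two levels differ in how the energy is computed, not in the structures: the geometries are those of B3LYP-D3(BJ)/def2-SVP. This step's reaction energy is -0.8 kcal/mol at B3LYP-D3(BJ)/def2-SVP and 3.1 kcal/mol at ωB97M-V/def2-TZVP, a shift of +3.9 kcal/mol; so the reaction energy changes sign with the level. For this class (149 counted steps), the same change of level shifts the reaction energy by +3.6 kcal/mol in the median, by +2.4 kcal/mol to +5.3 kcal/mol in eight of ten; this step is among those counted and lies inside that span. For a further step in this class, the estimate of the reaction energy at ωB97M-V/def2-TZVP is the value at B3LYP-D3(BJ)/def2-SVP plus 3.6 kcal/mol, allowing 1.7 kcal/mol, as far as that span reaches from the median; the margin is on the shift between the two levels alone, not on how accurate either level is. For this step the rule yields -0.8 kcal/mol plus 3.6 kcal/mol, that is 2.8 kcal/mol, where ωB97M-V/def2-TZVP gives 3.1 kcal/mol, a gap of 0.3 kcal/mol, inside the margin.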